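Which bonds have to be made and which have to be broken, atom by atom, in this step: `C[C:1](=[CH2:4])[C-:9](c1ccc([N+](=O)[O-])cc1)[N+:8](C)=[CH2:5]>>C[C:1]1=[C:9](c2ccc([N+](=O)[O-])cc2)[N:8](C)[CH2:5][CH2:4]1`?

As drawn, from left to right, this step is a 1,5-electrocyclisation of a C-vinyl azomethine ylide.

Start with the bond to be made: C5-C4 forms, and it is the new bond of the product side. It joins the two methylene ends of the reactant, C5 on the nitrogen N8 and C4 on the carbon C1. No pair of atoms bonded in the reactant comes apart, so what goes on the product side is double-bond order, and it is read off the drawing one bond at a time. C1-C4 drops to a single bond. N8-C5 drops to a single bond. C9-C1 rises to a double bond.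

Now the two molecules. The reactant is an open chain, neutral overall, which runs C4, C1, C9, N8, C5 along its reacting atoms. It has a formal negative charge on C9 and a formal positive charge on N8. C9 stands between C1 and N8 and bears a phenyl ring with a nitro group at the para position. C1 bears a methyl group, and N8 bears one as well.

The product is a five-membered ring of one nitrogen and four carbons, closed through C1, C9, N8, C5 and C4. Neither C9 nor N8 carries a formal charge in it. N8 is an amine nitrogen bonded to three carbons, and C4 and C5 are neighbouring methylene members of the ring, each with two hydrogens.

The two levels differ in how the energy is computed, not in the structures: the geometries are those of B3LYP-D3(BJ)/def2-SVP; each reaction energy is taken between the reactant and the product, each at its lowest located minimum; the energies are electronic, in the gas phase.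

The reaction energy of this step is -41.4 kcal/mol at B3LYP-D3(BJ)/def2-SVP, -49.3 kcal/mol at ωB97M-V/def2-TZVP, a shift of -7.9 kcal/mol.

Over 169 counted steps of this class, shifts run from -8.1 kcal/mol to -4.1 kcal/mol in eight cases of ten, with a median of -6.9 kcal/mol; this step, one of those counted, lies inside that span.

On a further step of the class, take 6.9 kcal/mol off the value at B3LYP-D3(BJ)/def2-SVP, and the result estimates that step's reaction energy at ωB97M-V/def2-TZVP, give or take 2.8 kcal/mol (how far that span reaches from its median); that margin is on the change of level alone.

This step by the rule: -41.4 kcal/mol less 6.9 kcal/mol comes to -48.3 kcal/mol; at ωB97M-V/def2-TZVP the calculation gives -49.3 kcal/mol, a gap of 1.0 kcal/mol, inside the margin; taken over unchanged, the value at B3LYP-D3(BJ)/def2-SVP would lie 7.9 kcal/mol from the one at ωB97M-V/def2-TZVP.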